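What can be read off the structures as drawn, with nothing else in hand? The reactant is `CN(C[C:3](N)=[CH2:8])[CH:5]([OH:9])[O:7]C`. C5 carries a hydrogen, the hydroxyl group made of O9 and H9, the methoxy oxygen O7 and the nitrogen that bears a methyl group. That nitrogen is joined through a methylene group to C3. C3 carries an amino group and is double-bonded to the terminal methylene carbon C8. The product is `CN(C[C:3](N)([O:7]C)[CH3:8])[CH:5]=[O:9]`. Comparing the two drawings, O9-H9 breaks and C8-H9 forms, so the hydroxyl hydrogen ends up on what becomes a methyl group. C5-O7 breaks and C3-O7 forms, so the methoxy group changes its carbon. C5-O9 rises to a double bond, and C3-C8 drops to a single bond. The reacting atoms H9, C8, C3, O7, C5 and O9 close a ring of six atoms at the transition state.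

What would one guess from that alone? The forecaster reasoned that the amino nitrogen on C3 pushes electron density onto C8, so that C8 should be the place that takes up a proton. It expected the hydrogen shift from O9 to C8 to be the opening event. The forecaster pictured an oxygen on C5 like an alkoxide and a carbon C3 like an iminium, and it reasoned that these two would then settle each other by passing the methoxy oxygen across. The carbon-oxygen changes were therefore expected only once the hydrogen had largely moved, so the path should show two separate stages over one transition state. The forecaster thought that the barrier would be costly, since a neutral hydroxyl group would have to hand over its proton with no surroundings to support the charges. It expected a late transition state, with the hydrogen mostly moved and the methoxy group still in place.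

A sceptic needs conventions before any number. On bond orders, the charges are IAO charges and the bond orders are of Wiberg's kind, in the IAO basis. On energies, unless something else is named, an energy here is an electronic energy at B3LYP-D3(BJ)/def2-SVP in the gas phase, and a barrier is counted from the minimum at the reactant end of the path.

Where does the top of the path lie, and where do the four bonds stand there? The things to look at are the hydrogen between O9 and C8 and the methoxy oxygen between C5 and C3: 22% into the stretch of the path in which the bonds change, the electronic energy at B3LYP-D3(BJ)/def2-SVP in the gas phase stands at 37.5 kcal/mol above the minimum at the reactant end of the path; C8-H9 is 1.17 Å long (bond order 0.72), C3-O7 is 2.36 Å long (0.11), O9-H9 is 1.65 Å long (0.16), C5-O7 is 1.53 Å long (0.74). Regarding position, the blind forecast that the transition state would be late does not hold: judged by how far the bond changes have come, the transition state is central.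

How high is that top? For the path's own level the result is a barrier in electronic energy above the minimum at the reactant end of the path at B3LYP-D3(BJ)/def2-SVP in the gas phase that comes to 37.5 kcal/mol. A second functional on the same geometries yields a barrier in electronic energy above the minimum at the reactant end of the path at ωB97M-V/def2-TZVP//B3LYP-D3(BJ)/def2-SVP in the gas phase that comes to 39.9 kcal/mol. The blind forecast of 38.0 kcal/mol for the barrier in electronic energy above the minimum at the reactant end of the path at B3LYP-D3(BJ)/def2-SVP in the gas phase lies 0.5 kcal/mol over the calculated value and counts as a hit.

What remains to be asked past the top is where O7 stands between its two carbons. 49% into the stretch of the path in which the bonds change, the electronic energy at B3LYP-D3(BJ)/def2-SVP in the gas phase stands at 33.5 kcal/mol above the minimum at the reactant end of the path; C8-H9 is 1.10 Å long (bond order 0.87), C3-O7 is 1.99 Å long (0.38), O9-H9 is 1.95 Å long (0.05), C5-O7 is 1.70 Å long (0.51).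

Which pair of bonds moves when? For the hydrogen, C8-H9 reaches half of its change at 12% of the stretch of the path in which the bonds change, and along the path O9-H9 and C8-H9 change together. For the methoxy oxygen, C3-O7 reaches half of its change at 55% of the stretch of the path in which the bonds change, and along the path C5-O7 and C3-O7 change together. Concerning the sequence, the blind forecast that C8-H9 would change before C3-O7 along the path holds: along the path C3-O7 lags behind C8-H9.

Does such a sequence split the path into parts? As to its shape, the forecast that the path would run in two stages does not hold: along the path the bonds change in one stage.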